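One carbon of the reactant carries a formyl group, a tert-butyl group, an amino group and a methyl group in the reaction `C[C:8](C)([CH3:1])[C@@:5](C)(N)[CH:4]=O>>C[C:8](C)=[C:5](C)N.O=[CH:4][CH3:1]`. This step is classed by the bonds that change in it: a carbon-carbon bond forms, two carbon-carbon bonds break and a carbon-carbon single bond becomes a double bond; the other members are steps that start from one molecule, taken from two public data sets and computed anew, that share this pattern. The class takes in which changing bonds share an atom and leaves out all else in a structure; in size the members go up to 10 non-hydrogen atoms. The reactant is an amino aldehyde, and the carbon with these four groups is C5, a stereocentre. The formyl carbon is C4, which bears the aldehyde oxygen and one hydrogen. The central carbon of the tert-butyl group is C8, and C1 is one of the three methyl carbons on it. The four atoms C1, C4, C5 and C8 are the reacting atoms, and at the saddle point they form a ring of four atoms. C1-C4 forms in this step, and C5-C4 and C8-C1 break in the same step. C5-C8 rises to a double bond. One molecule gives two. One product is an enamine: its new double bond joins C5, which now bears the methyl and amino groups, to C8, which now bears two methyl groups. The other product is acetaldehyde, in which C4 now bears C1 as its methyl group. One level throughout, B3LYP-D3(BJ)/def2-SVP, gas phase, geometries and harmonic frequencies included; in this class one molecule passes through the saddle point; each barrier is taken from the minimum at the reactant end of the path. No vibration is ever at rest; what all of them keep at absolute zero is the zero-point energy, and its change enters the barrier. A correction of -2.4 kcal/mol leads from this step's barrier of 76.2 kcal/mol in electronic energy to 73.8 kcal/mol with zero-point energy. 406 of this class's steps give a median correction of -2.8 kcal/mol; their middle four fifths span -3.8 kcal/mol to -2.0 kcal/mol; the step told here lies inside that range. An estimate for a further step of the class: its electronic barrier with 2.8 kcal/mol taken off, give or take 1.0 kcal/mol; at least four counted steps in five bear that out. On this step the rule predicts 73.4 kcal/mol, the calculation finds 73.8 kcal/mol, 0.4 kcal/mol away, inside the margin.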